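`N#Cc1cccc(/[C:4](=[CH:6]/[CH:5]=[CH2:8])[CH:3]=[CH2:7])c1`

What does exchanging the 3-cyanophenyl group on C4 for a cyclopropyl group do to the barrier and the transition state of the ring closure `N#Cc1cccc(/[C:4](=[CH:6]/[CH:5]=[CH2:8])[CH:3]=[CH2:7])c1>>N#Cc1cccc([C:4]2=[CH:3][CH2:7][CH2:8][CH:5]=[CH:6]2)c1`?

The two reactants, `[CH2:8]=[CH:5]/[CH:6]=[C:4](\[CH:3]=[CH2:7])c1cccc(C#N)c1` and `[CH2:8]=[CH:5]/[CH:6]=[C:4](\[CH:3]=[CH2:7])C1CC1`, differ in the group on C4 and in nothing else. C4 is bonded to C3 and C6. C3 carries the methylene end C7, and C6 is joined through C5 to the methylene end C8. The one new bond is C8-C7, and the varied group sits on neither of its atoms. C3 stands between C4 and C7. In the drawn product, C4-C3 and C5-C6 rise to double bonds, while C6-C4, C3-C7 and C8-C5 drop to single bonds. The product has a six-membered ring, and the varied group stays on it.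

The forecaster reasoned that the group could act only through the conjugated chain, in the open reactant and in the transition state. The forecaster pictured the 3-cyanophenyl ring in conjugation with the chain in the reactant, and it thought that the transition state would lose some of that conjugation. It reasoned that this group should raise the barrier by stabilizing the reactant more than the transition state. The forecaster thought that the meta cyano group would add only a mild pull. The cyclopropyl group should offer weak donation in equal measure in both structures, and it should stay out of the way of the closing chain. The forecaster expected the cyclopropyl member to have the lower barrier. The forecaster expected the gap to stay limited with the group remote from the forming bond.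

Unless something else is named, an energy here is an electronic energy at ωB97M-V/def2-TZVP on geometries from B3LYP-D3(BJ)/def2-SVP in the gas phase, and a barrier is counted from the reactant at its lowest located minimum. The blind forecast that the cyclopropyl member would have the lower barrier does not hold: the barrier in electronic energy above the reactant at its lowest located minimum at ωB97M-V/def2-TZVP//B3LYP-D3(BJ)/def2-SVP in the gas phase for the 3-cyanophenyl member, 29.2 kcal/mol, is lower than that for the cyclopropyl member, 30.5 kcal/mol. As to the size of the gap, the blind forecast of 1.2 kcal/mol for the gap by which the cyclopropyl member would lie below the other, both barriers taken in electronic energy above the reactant at its lowest located minimum at ωB97M-V/def2-TZVP//B3LYP-D3(BJ)/def2-SVP in the gas phase, came out 2.5 kcal/mol too large. Set side by side, the barrier in electronic energy above the reactant at its lowest located minimum at ωB97M-V/def2-TZVP//B3LYP-D3(BJ)/def2-SVP in the gas phase of the cyclopropyl member lies 1.3 kcal/mol above that of the 3-cyanophenyl member.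

What do the two transition states look like? The bond orders are of Wiberg's kind, in the IAO basis, at B3LYP-D3(BJ)/def2-SVP. The bond to ask about is the new one. The share of its change in bond order that C8-C7 has made at the transition state of the 3-cyanophenyl member, 41%, and that at the transition state of the cyclopropyl member, 40%, are about the same. As for the place of the saddle point on the path, the transition state is central in both members.

How does the step end? For the two products, the reaction energy in electronic energy between the separate, relaxed molecules of the two sides at ωB97M-V/def2-TZVP//B3LYP-D3(BJ)/def2-SVP in the gas phase for the 3-cyanophenyl member, -21.0 kcal/mol, is lower than that for the cyclopropyl member, -19.7 kcal/mol. Last, the barrier in electronic energy above the reactant at its lowest located minimum at B3LYP-D3(BJ)/def2-SVP in the gas phase for the cyclopropyl member, 28.0 kcal/mol, is higher than that for the 3-cyanophenyl member, 26.6 kcal/mol.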